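Which groups sit at the reacting atoms of `CC(C)C[S@@:7]([S:1][CH3:6])=[O:5]>>[CH2:6]=[S:1].CC(C)C[S:7][OH:5]`? S7 bears an isobutyl group, a doubly bonded O5 and S1. S1 bears C6, a methyl carbon, and H6 is one of the three hydrogens on that carbon. The step drawn here, read from left to right, is a syn elimination of a thiosulfinate over five centres, giving a thiocarbonyl compound and a sulfenic acid.

Which bonds change, and between which atoms? H6-C6 breaks and H6-O5 forms. S1-S7 breaks too, and the reactant comes apart into two molecules. At the saddle point, H6, C6, S1, S7 and O5 form a ring of five atoms.

What is new in the products? C6-S1 rises to a double bond and S7-O5 drops to a single bond. The new molecules are `[CH2:6]=[S:1]`, whose C6 bears two hydrogens, and `CC(C)C[S:7][OH:5]`, whose O5 bears the former H6.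

The geometries come from B3LYP-D3(BJ)/def2-SVP; the barriers, electronic energies in the gas phase, count from the reactant at its lowest located minimum. From M06-2X/def2-TZVP to ωB97M-V/def2-TZVP this step's barrier goes from 27.3 kcal/mol to 29.6 kcal/mol: by +2.3 kcal/mol.

The moves of 96 steps computed alike in its class have the median +2.1 kcal/mol; eight of ten moves range from +1.8 kcal/mol to +2.2 kcal/mol: this step lies over the upper end of that span.

The ωB97M-V/def2-TZVP barrier of a next step computed alike is estimated from its M06-2X/def2-TZVP barrier by adding the class's median, and 0.3 kcal/mol is the allowance: in the class itself that held for eight of ten or more of the steps. Left as they are, this step's two barriers are 2.3 kcal/mol apart; the class's median added gives a sum of 29.4 kcal/mol, 0.2 kcal/mol away: within the allowance; that allowance is the span's longer side from the median: a step can lie beyond the end nearer the median and within the allowance. This step is itself among the 96 steps counted.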